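`FC(F)(F)[C:7]([CH:10]=[C:1]=[O:6])=[O:5].C1C[C:4](=[O:8])C1`

What does replacing the trifluoromethyl group on C7 by a 3-pyridyl group do to the barrier and the transition state of the addition of a ketene to cyclobutanone?

In `FC(F)(F)[C:7]([CH:10]=[C:1]=[O:6])=[O:5]` the trifluoromethyl group sits on C7, and in `c1cncc([C:7]([CH:10]=[C:1]=[O:6])=[O:5])c1` the 3-pyridyl group sits there. C7 is bonded to O5 and to C10, C10 to C1, and C1 to O6; in the partner `C1C[C:4](=[O:8])C1` the carbonyl carbon C4 carries O8. The reaction of the trifluoromethyl member is drawn as `FC(F)(F)[C:7]([CH:10]=[C:1]=[O:6])=[O:5].C1C[C:4](=[O:8])C1>>FC(F)(F)[C:7]1=[CH:10][C:1](=[O:6])[O:8][C:4]2(CCC2)[O:5]1`, and that of the 3-pyridyl member as `c1cncc([C:7]([CH:10]=[C:1]=[O:6])=[O:5])c1.C1C[C:4](=[O:8])C1>>c1cncc([C:7]2=[CH:10][C:1](=[O:6])[O:8][C:4]3(CCC3)[O:5]2)c1`. O5-C4 forms and C1-O8 forms in the same step, while C7-C10 rises to a double bond and O5-C7, C10-C1 and C4-O8 each drop to a single bond. The one change sits on C7, an atom that gains no new bond, next to O5, which gains one.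

The forecaster reasoned that the barrier would depend on how electrophilic C1 would be and on how well the charge building on the O5-C7-C10-C1 unit would be accommodated. It expected the trifluoromethyl group on C7 to sharpen that electrophilicity and to stabilise that charge. It reasoned that the 3-pyridyl group would instead stabilise the starting ketene by conjugation. The forecaster concluded that the trifluoromethyl member would have the lower barrier, and it guessed the size of the gap.

Unless something else is named, an energy here is an electronic energy at ωB97M-V/def2-TZVP on geometries from B3LYP-D3(BJ)/def2-SVP in the gas phase, and a barrier is counted from the separated molecules. The blind forecast that the trifluoromethyl member would have the lower barrier holds: the barrier in electronic energy above the separated molecules at ωB97M-V/def2-TZVP//B3LYP-D3(BJ)/def2-SVP in the gas phase for the trifluoromethyl member, 0.5 kcal/mol, is lower than that for the 3-pyridyl member, 2.6 kcal/mol. Now the size of the gap: the blind forecast of 3.5 kcal/mol for the gap by which the trifluoromethyl member would lie below the other, both barriers taken in electronic energy above the separated molecules at ωB97M-V/def2-TZVP//B3LYP-D3(BJ)/def2-SVP in the gas phase, came out 1.4 kcal/mol too large, which counts as a hit. In the calculation, the barrier in electronic energy above the separated molecules at ωB97M-V/def2-TZVP//B3LYP-D3(BJ)/def2-SVP in the gas phase of the 3-pyridyl member lies 2.1 kcal/mol above that of the trifluoromethyl member.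

Start at O5, the reacting atom beside C7. The optimised structures have O5-C4 at 2.27 Å at the transition state of the trifluoromethyl member and O5-C4 at 2.24 Å at the transition state of the 3-pyridyl member. Turn then to C1-O8: C1-O8 at the transition state of the trifluoromethyl member, 1.84 Å, is shorter than that bond at the transition state of the 3-pyridyl member, 1.91 Å. Inside each structure, O5-C4 at the transition state of the trifluoromethyl member, 2.27 Å, is longer than C1-O8, 1.84 Å, and O5-C4 at the transition state of the 3-pyridyl member, 2.24 Å, is longer than C1-O8, 1.91 Å.

How far have the forming bonds come? Bond orders are Wiberg bond orders in the IAO basis, at B3LYP-D3(BJ)/def2-SVP. The mean share of their change in bond order that the two forming bonds have made at the transition state of the trifluoromethyl member, 26%, and that at the transition state of the 3-pyridyl member, 24%, are about the same. Bond by bond, at the transition state of the trifluoromethyl member, O5-C4 is less advanced than C1-O8. How evenly the two bonds change is a separate question: the synchronicity at the transition state of the trifluoromethyl member, 0.52, is smaller than that at the transition state of the 3-pyridyl member, 0.61. On the path as a whole, the transition state is early in both members. The step ends at the product, and the reaction energy in electronic energy between the separate, relaxed molecules of the two sides at ωB97M-V/def2-TZVP//B3LYP-D3(BJ)/def2-SVP in the gas phase for the trifluoromethyl member, -29.1 kcal/mol, and that for the 3-pyridyl member, -28.9 kcal/mol, are about the same.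

Does the C1-O8 distance at the transition state go along with the barrier here?

In this pair the lower barrier in electronic energy above the separated molecules at ωB97M-V/def2-TZVP//B3LYP-D3(BJ)/def2-SVP in the gas phase goes with the shorter C1-O8 distance at the transition state.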